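The group that varies in this series sits directly on a reacting atom. The bromo member shows the arrangement as drawn: `Br/[CH:8]=[CH:9]/[CH:3]=[CH2:7].COC(=O)[CH:5]=[CH2:4]>>COC(=O)[C@H:5]1[CH2:7][CH:3]=[CH:9][C@@H:8](Br)[CH2:4]1`. In the diene `[CH2:7]=[CH:3]/[CH:9]=[CH:8]/Br`, bromine stands on C8, one terminal carbon of two conjugated double bonds, and the other terminal carbon, C7, is a methylene end. In the partner `[CH2:4]=[CH:5]C(=O)OC`, the ester group stands on C5, and C4 is a methylene end. The ester group is thus attached to a reacting atom as well, and it is the same in all four members.

Two bonds form, C7-C5 and C8-C4, and they close the six-membered ring of the product `COC(=O)[C@H:5]1[CH2:7][CH:3]=[CH:9][C@@H:8](Br)[CH2:4]1`. Within that ring, C7-C3, C9-C8 and C5-C4 each drop to a single bond, and C3-C9 rises to a double bond. In every member the reacting atoms form a ring of six atoms at the transition state, and the labels stay the same from member to member.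

What differs is the atom that joins the group to C8. The bromo member and the fluoro member, `[CH2:7]=[CH:3]/[CH:9]=[CH:8]/F`, both carry a halogen directly on C8. The trifluoromethyl member, `[CH2:7]=[CH:3]/[CH:9]=[CH:8]/C(F)(F)F`, joins C8 to a carbon that bears three fluorines. The nitro member, `[CH2:7]=[CH:3]/[CH:9]=[CH:8]/[N+](=O)[O-]`, joins C8 to a nitrogen with a formal positive charge, and one of its two oxygens carries a formal negative charge.

From these structures alone, a ranking of the barriers could be attempted. The forecaster reasoned that the ester group would make the acrylate electron-poor and that the electron richness of the diene should set the order of the barriers. The forecaster argued that bromine would disturb the diene the least and expected that the bromo member would have the lowest barrier. The forecaster judged that the strong inductive pull of fluorine would leave a somewhat poorer diene, and that the fluoro member would come second. The trifluoromethyl group should lower the donor ability of the diene substantially, and that member should come third. The nitro group should pull density away from C8 as the strongest acceptor of the set, and the forecaster expected that this member would have the highest barrier.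

Unless something else is named, an energy here is an electronic energy at ωB97M-V/def2-TZVP on geometries from B3LYP-D3(BJ)/def2-SVP in the gas phase, and a barrier is counted from the separated molecules. On the four barriers themselves, the blind forecast that the barriers would rise in the order the bromo member, the fluoro member, the trifluoromethyl member and the nitro member stays open: the calculation does not settle it: in rising order of the barrier in electronic energy above the separated molecules at ωB97M-V/def2-TZVP//B3LYP-D3(BJ)/def2-SVP in the gas phase: the nitro member, 16.2 kcal/mol, and the trifluoromethyl member, 16.7 kcal/mol, and the bromo member, 17.1 kcal/mol, and the fluoro member, 17.1 kcal/mol, about the same. Across the series the calculation finds a range of 0.9 kcal/mol between the lowest and the highest value of the barrier in electronic energy above the separated molecules at ωB97M-V/def2-TZVP//B3LYP-D3(BJ)/def2-SVP in the gas phase in the series. Beside it stands a range of 1.2 kcal/mol between the lowest and the highest value of the barrier in electronic energy above the separated molecules at B3LYP-D3(BJ)/def2-SVP in the gas phase in the series.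

Does the reaction energy change from member to member along with the barrier? The calculation gives a reaction energy for the bromo member of -47.4 kcal/mol in electronic energy between the separate, relaxed molecules of the two sides at ωB97M-V/def2-TZVP//B3LYP-D3(BJ)/def2-SVP in the gas phase. Next comes a reaction energy for the trifluoromethyl member of -48.5 kcal/mol in electronic energy between the separate, relaxed molecules of the two sides at ωB97M-V/def2-TZVP//B3LYP-D3(BJ)/def2-SVP in the gas phase. The third value is a reaction energy for the nitro member of -46.6 kcal/mol in electronic energy between the separate, relaxed molecules of the two sides at ωB97M-V/def2-TZVP//B3LYP-D3(BJ)/def2-SVP in the gas phase. The fourth is a reaction energy for the fluoro member of -47.9 kcal/mol in electronic energy between the separate, relaxed molecules of the two sides at ωB97M-V/def2-TZVP//B3LYP-D3(BJ)/def2-SVP in the gas phase.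

The saddle points offer a further comparison. Charges are IAO charges and bond orders are Wiberg bond orders in the IAO basis, at B3LYP-D3(BJ)/def2-SVP. The transition state is early in all four members. The two new bonds can be followed member by member. C7-C5 has covered 30% of the way to its product bond order at the transition state of the bromo member, and C8-C4 has covered 40% of the way to its product bond order. Likewise, C7-C5 has covered 28% of the way to its product bond order at the transition state of the trifluoromethyl member, and C8-C4 has covered 40% of the way to its product bond order. In the same way, C7-C5 has covered 30% of the way to its product bond order at the transition state of the nitro member, and C8-C4 has covered 38% of the way to its product bond order. Finally, C7-C5 has covered 28% of the way to its product bond order at the transition state of the fluoro member, and C8-C4 has covered 40% of the way to its product bond order.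

Charge is the remaining quantity, beginning with the atom that bears the varied group. In rising order of the charge on C8 at the transition state: the bromo member, -0.17 e, and the trifluoromethyl member, -0.17 e, about the same; the nitro member, -0.08 e; the fluoro member, 0.18 e. Its partner in the new bond is C4, and there the optimised structures carry -0.25 e on C4 at the transition state of the bromo member and -0.24 e on C4 at the transition state of the trifluoromethyl member. The other two members carry -0.24 e on C4 at the transition state of the nitro member and -0.26 e on C4 at the transition state of the fluoro member.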